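How far does the barrier of this step depend on the kind of calculation, and what should I allow for on the next step like it?

Start with the drawing, `C[N:1]([O:2][CH:7](C)C)[C:5](=O)O>>C[N+:1]([O-:2])([C:5](=O)O)[CH:7](C)C`: N1 bears a methyl group, the carbonyl carbon C5 and O2, and O2 leads on to C7, which bears two methyl groups and one hydrogen. In this step, as in every member of its class, a carbon-nitrogen bond forms and a carbon-oxygen bond breaks; the members are steps that start from one molecule, all from two public data sets and recomputed here. Membership goes by the changing bonds and by which of them share an atom, not by what else the molecule bears; the largest member has 10 non-hydrogen atoms.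

The reactant is a single neutral open-chain molecule with a nitrogen-oxygen single bond at its centre. N1 is uncharged and has three single bonds, O2 is uncharged and has two, and C5 bears a doubly bonded oxygen and a hydroxyl group. N1 and O2 are directly bonded, so C7 passes from one atom to its neighbour. C7-O2 breaks and C7-N1 forms in the same step. In the product, N1 bears four groups (methyl, C5, O2 and C7) and a formal positive charge, while O2 is bonded to N1 alone and bears a formal negative charge. These two formal charges stand on adjacent atoms and cancel, so the product is neutral overall, as the reactant is.

Geometries from B3LYP-D3(BJ)/def2-SVP; on them electronic energies in the gas phase, barriers from the minimum at the reactant end of the path. Between B3LYP/def2-SVP and B3LYP-D3(BJ)/def2-SVP this step's barrier moves by -1.8 kcal/mol: from 80.1 kcal/mol to 78.3 kcal/mol. The 120 steps of its class computed alike show -0.8 kcal/mol in the median for that change, eight of ten between -1.8 kcal/mol and -0.2 kcal/mol: this step lies at the lower edge of that span. The class's median move, -0.8 kcal/mol, is smaller than the allowance, so it is the allowance that counts; the barrier at B3LYP-D3(BJ)/def2-SVP of a next step computed alike is estimated by its barrier at B3LYP/def2-SVP with the class's median added, give or take 1.0 kcal/mol: it held in eight of ten or more of these steps. Left as it stands, this step's 80.1 kcal/mol at B3LYP/def2-SVP lies 1.8 kcal/mol from its barrier at B3LYP-D3(BJ)/def2-SVP; the class's median added gives a sum of 79.3 kcal/mol, 1.0 kcal/mol away: within the allowance. This step belongs to the 120 steps counted.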